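In `C=C/C=C/[c:3]1[cH:2][cH:8][cH:7]o1`, C3 is a furan ring carbon that carries the open butadienyl chain and is bonded to the ring oxygen. C7, the other carbon on that oxygen, carries a hydrogen. In `C=CC(=O)[CH:4]=[CH2:9]`, C4 carries the carbonyl group, with a vinyl group on its far side, and C9 is a methylene end.

The step as drawn is `C=C/C=C/[c:3]1o[cH:7][cH:8][cH:2]1.C=CC(=O)[CH:4]=[CH2:9]>>C=C/C=C/[C@@:3]12O[C@@H:7]([CH:8]=[CH:2]1)[CH2:9][C@H:4]2C(=O)C=C`. C3-C4 and C7-C9 are the new bonds. C2-C8 rises to a double bond, and C3-C2, C8-C7 and C4-C9 each drop to a single bond. The step drawn here, read from left to right, is a Diels-Alder reaction. The transition state is endo, and its reacting atoms form a ring of six atoms.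

How high is the climb to this saddle point? The answer needs a convention: unless the sentence names something else, read every energy as electronic energy at ωB97M-V/def2-TZVP on geometries from B3LYP-D3(BJ)/def2-SVP in the gas phase and every barrier as measured from the separated molecules. On that footing, the calculation gives a 14.6 kcal/mol barrier above the separated molecules, in electronic energy at ωB97M-V/def2-TZVP//B3LYP-D3(BJ)/def2-SVP in the gas phase.

What happens to this figure when the kind of energy is changed? Zero-point energy comes in with a 15.9 kcal/mol barrier above the separated molecules, in electronic energy with zero-point energy at ωB97M-V/def2-TZVP//B3LYP-D3(BJ)/def2-SVP in the gas phase.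

The enthalpy of activation is the heat taken up at constant pressure in passing from the reactants to the transition state, with their vibrational and thermal energy counted in. For this step, the climb comes out as a 15.3 kcal/mol barrier above the separated molecules, in enthalpy at ωB97M-V/def2-TZVP//B3LYP-D3(BJ)/def2-SVP in the gas phase.

Free energy is next, and the calculation has a 28.6 kcal/mol barrier above the separated molecules, in free energy (harmonic, 1 atm) at ωB97M-V/def2-TZVP//B3LYP-D3(BJ)/def2-SVP in the gas phase. The treatment of the low modes brings a 29.5 kcal/mol barrier above the separated molecules, in free energy (low modes after Grimme, 1 atm) at ωB97M-V/def2-TZVP//B3LYP-D3(BJ)/def2-SVP in the gas phase.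

The standard state remains. The harmonic treatment yields a 26.7 kcal/mol barrier above the separated molecules, in free energy (harmonic, 1 M) at ωB97M-V/def2-TZVP//B3LYP-D3(BJ)/def2-SVP in the gas phase. With the low modes after Grimme, the saddle point stands at a 27.6 kcal/mol barrier above the separated molecules, in free energy (low modes after Grimme, 1 M) at ωB97M-V/def2-TZVP//B3LYP-D3(BJ)/def2-SVP in the gas phase.

What do other levels make of the same structures? In the calculation, one set of structures, the saddle point and the minima on both sides as optimised at B3LYP-D3(BJ)/def2-SVP, gives a barrier in electronic energy above the separated molecules in the gas phase of 9.1 kcal/mol at B3LYP-D3(BJ)/def2-SVP, 8.0 kcal/mol at B3LYP-D3(BJ)/6-31G(d), 11.8 kcal/mol at M06-2X/6-31G(d), 6.5 kcal/mol at PBE0-D3(BJ)/def2-SVP and 14.6 kcal/mol at ωB97M-V/def2-TZVP.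

How far does a continuum medium move the barrier? For the first model, the barrier, counted from the separated molecules, moves by 0.0 kcal/mol on the way from the gas phase into the SMD (solvation model based on density) continuum model of toluene, at B3LYP-D3(BJ)/def2-SVP, in electronic energy: the two values count as about the same. For the second, the barrier, counted from the separated molecules, moves by 0.8 kcal/mol on the way from the gas phase into the SMD (solvation model based on density) continuum model of acetonitrile, at B3LYP-D3(BJ)/def2-SVP, in electronic energy: the two values count as about the same.

Where does the step lead?

The step shows a -5.1 kcal/mol reaction energy between the minima at the two ends of the path, in electronic energy at ωB97M-V/def2-TZVP//B3LYP-D3(BJ)/def2-SVP in the gas phase.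

It also shows a 3.8 kcal/mol reaction energy between the minima at the two ends of the path, in electronic energy at B3LYP-D3(BJ)/def2-SVP in the gas phase.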